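Let us write the step on the board and read it slowly: `C[N+:9](=[CH2:6])[CH2-:8].CC(=O)OCC[C:7]#[CH:5]>>CC(=O)OCC[C:7]1=[CH:5][CH2:6][N:9](C)[CH2:8]1`. We begin with the left-hand partner. N9 carries a methyl group and a positive formal charge, and two further carbons sit on it: C6, joined to N9 by a double bond, and C8, joined to N9 by a single bond and drawn with the negative formal charge. Now the right-hand partner. C5 and C7 share a triple bond at the end of a chain. C5 bears one hydrogen. C7 bears the chain itself: two methylene groups and then the oxygen of an ester group.

The labels tell us what is joined to what. C6-C5 and C8-C7 are the two bonds that form, and the product has a five-membered ring with the nitrogen in it. C6-N9 drops to a single bond. C5-C7, a triple bond on the left of the arrow, stands as a double bond in the product, where N9 carries no formal charge.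

As drawn, from left to right, this step is a 1,3-dipolar cycloaddition of an azomethine ylide to an alkyne.

Two things are open for us: where the transition state lies on the way, and how the two new bonds share the work. We need our terms for the path. The setting, unless another is named: electronic energy, B3LYP-D3(BJ)/def2-SVP, the gas phase, with a barrier measured from the complex of the two partners. The bond orders are of Wiberg's kind, in the IAO basis.

Where does the transition state lie? The transition state is reached at 23% of the stretch of the path in which the bonds change. The atoms to look at are C6 and C5, then C8 and C7. Once 23% of the stretch of the path in which the bonds change lies behind, the electronic energy at B3LYP-D3(BJ)/def2-SVP in the gas phase has come to 2.4 kcal/mol above the complex of the two partners; C6-C5 measures 2.53 Å (bond order 0.19), C8-C7 measures 2.59 Å (0.18).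

How high is the barrier? The saddle point carries a 2.4 kcal/mol barrier above the complex of the two partners, in electronic energy at B3LYP-D3(BJ)/def2-SVP in the gas phase. Beside it we write a 3.7 kcal/mol barrier above the complex of the two partners, in electronic energy at ωB97M-V/def2-TZVP//B3LYP-D3(BJ)/def2-SVP in the gas phase.

Which of the two new bonds has come further at the transition state? C6-C5 and C8-C7 are about equally far along at the transition state. How far have the bond changes come there? Judged by how far the bond changes have come at the transition state, 16% on average (under 40% early, over 60% late), the transition state is early; the per cent of the stretch says where it lies on the way, which is another measure.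

Do C6-C5 and C8-C7 change together or one after the other? Along the path C6-C5 and C8-C7 change together. Along the path the bonds change in one stage.

Now we look at C6-C5 and C8-C7 once more. Once 75% of the stretch of the path in which the bonds change lies behind, the electronic energy at B3LYP-D3(BJ)/def2-SVP in the gas phase has come to 37.6 kcal/mol below the complex of the two partners; C6-C5 measures 1.87 Å (bond order 0.83), C8-C7 measures 1.91 Å (0.80). At 75% of that stretch the path is not yet at its end: the energy there lies 42.9 kcal/mol above the minimum at the product end of the path. The calculation gives a reaction energy of -80.5 kcal/mol between the minima at the two ends of the path, in electronic energy at B3LYP-D3(BJ)/def2-SVP in the gas phase.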